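The forecaster could see the structures, the bonds that change, the level and the medium, and it could see no number of the calculation. The reaction as drawn is `C/[N+:8]([CH2-:10])=[CH:5]/[C:9](C)=[O:4].C/[CH:2]=[CH:7]\[N+](=O)[O-]>>C[N:8]1[CH2:10][C@@H:2](C)[C@@H:7]([N+](=O)[O-])[C@H:5]1[C:9](C)=[O:4]`. As drawn, from left to right, this step is a 1,3-dipolar cycloaddition of an azomethine ylide to an alkene. Partner A is `[CH2-:10]/[N+:8](C)=[CH:5]\[C:9](C)=[O:4]`, which bears O4, C5, N8, C9 and C10, and partner B is `C/[CH:2]=[CH:7]\[N+](=O)[O-]`, which bears C2 and C7. N8 carries a methyl group and stands between C10, a methylene end, and C5. C5 bears the acetyl group, built from C9 and O4 and a further methyl group. C7 bears the nitro group and C2 bears a methyl group, so C2 stands beta to the nitro group. Two bonds form, C5-C7 and C10-C2, and C7-C2 and C5-N8 each drop to a single bond. The product holds a five-membered ring with one nitrogen atom.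

The forecaster reasoned that the acetyl group would pull electron density away from C5, which would leave C10 as the nucleophilic end of partner A. The forecaster judged C2 to be the most electrophilic site of partner B. C10 and C2 should therefore pair up. That bond should reach a distance typical of a forming carbon-carbon bond. C5-C7 should stay long because the forecaster thought both of its ends the less reactive ones. The forecaster expected a strong electronic match between the two partners. A complex that already held them pre-organised should also help to hold the barrier down. One bond partly made and the other barely begun should place the transition state early on the path.

The calculation locates a saddle point with a single imaginary frequency of 295i cm-1, and the path runs in one stage. Its optimised structure has a C5-C7 distance of 2.65 Å at the transition state, and the path ends with a C5-C7 distance of 1.54 Å at the product end of the path. The blind forecast of 2.80 Å for C5-C7 at the transition state is 0.15 Å longer than the calculated value and counts as a hit. The other new bond comes next. The saddle point has a C10-C2 distance of 2.20 Å, and the path ends with a C10-C2 distance of 1.54 Å at the product end of the path. The blind forecast of 2.18 Å for C10-C2 at the transition state is 0.02 Å shorter than the calculated value and counts as a hit.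

How high is the step? Energies are given in electronic energy at ωB97M-V/def2-TZVP//B3LYP-D3(BJ)/def2-SVP in the gas phase and a barrier is counted from the complex of the two partners, unless something else is named. This step's numbers are for its exo transition state, which lies above the endo one. The computed climb is a barrier of 10.5 kcal/mol in electronic energy above the complex of the two partners at ωB97M-V/def2-TZVP//B3LYP-D3(BJ)/def2-SVP in the gas phase. The blind forecast of 8.5 kcal/mol for the barrier in electronic energy above the complex of the two partners at ωB97M-V/def2-TZVP//B3LYP-D3(BJ)/def2-SVP in the gas phase lies 2.0 kcal/mol under the calculated value and counts as a hit. The step as a whole comes with a reaction energy of -44.5 kcal/mol in electronic energy between the minima at the two ends of the path at ωB97M-V/def2-TZVP//B3LYP-D3(BJ)/def2-SVP in the gas phase.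

What does reaching the saddle point cost each partner? For the first of them the calculation assigns an electronic distortion energy of partner A of 9.5 kcal/mol at B3LYP-D3(BJ)/def2-SVP in the gas phase. The second contributes an electronic distortion energy of partner B of 7.5 kcal/mol at B3LYP-D3(BJ)/def2-SVP in the gas phase. Against these stands an electronic interaction energy of -22.4 kcal/mol between the two distorted partners at the transition state at B3LYP-D3(BJ)/def2-SVP in the gas phase.

The frontier orbitals of the two partners are the next question. Partner A has the HOMO of partner A at -5.2 eV at B3LYP-D3(BJ)/def2-SVP and the LUMO of partner A at -1.3 eV at B3LYP-D3(BJ)/def2-SVP. Partner B has the HOMO of partner B at -8.0 eV at B3LYP-D3(BJ)/def2-SVP and the LUMO of partner B at -2.5 eV at B3LYP-D3(BJ)/def2-SVP. The gap from the HOMO of partner B to the LUMO of partner A at B3LYP-D3(BJ)/def2-SVP, 6.7 eV, is larger than the gap from the HOMO of partner A to the LUMO of partner B at B3LYP-D3(BJ)/def2-SVP, 2.7 eV.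

Charge and bond order remain. Charges are IAO charges and bond orders are Wiberg bond orders in the IAO basis, at B3LYP-D3(BJ)/def2-SVP. Between the two molecules, partner A has given up 0.21 e of charge at the transition state, and partner B has taken up 0.21 e of charge at the transition state.

How far have the new bonds come at the saddle point? The structure has a C5-C7 bond order of 0.16 at the transition state and a C10-C2 bond order of 0.37. Among the neighbouring bonds stand a C7-C2 bond order of 1.49, a C5-C9 bond order of 1.12 and a C9-O4 bond order of 1.71. On the scale of each bond's own change, C5-C7 stands at 16% of its change in bond order, and C10-C2 stands at 37% of its change in bond order. The two forming bonds have made 27% of their change in bond order on average, and the calculation assigns a synchronicity of 0.61 at the transition state. Of the stretching of the two forming bonds in the imaginary mode, C10-C2 makes up 81%. As to the position of the transition state on the path, the blind forecast that the transition state would be early holds: the saddle point is early.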